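`C[CH:9]([OH:4])[CH:8]=[CH2:1]`

Ring first: at the saddle point the four reacting atoms C1, C8, C9 and O4 form a ring, in the step `C[CH:9]([OH:4])[CH:8]=[CH2:1]>>C/[CH:9]=[CH:8]/[CH2:1][OH:4]`. A carbon-oxygen bond forms, a carbon-oxygen bond breaks, a carbon-carbon single bond becomes a double bond and a carbon-carbon double bond becomes a single bond: this step and the other members of its class, steps that start from one molecule, taken from two public data sets and computed anew, share this pattern of bonds. Of a structure only the changing bonds, and which of them have an atom in common, decide on membership; 10 non-hydrogen atoms is the largest member's size. The reactant is an allylic alcohol with a chain of four carbons, and it carries no formal charge. C9 is the carbon that bears the hydroxyl oxygen O4; it also bears a methyl group and one hydrogen, and a single bond joins it to C8. C8 carries one hydrogen and a double bond to C1, the terminal methylene carbon. In the reactant, C9 and C8 stand between O4 and C1, which share no bond. C1-O4 forms, and C9-O4 breaks. C8-C1 drops to a single bond, and C9-C8 rises to a double bond. The product is an isomer of the reactant, again an allylic alcohol, with the hydroxyl group now on C1 and the new double bond drawn trans, C9 bearing the methyl group and one hydrogen and C8 one hydrogen. B3LYP-D3(BJ)/def2-SVP, gas phase, for energies, geometries and harmonic frequencies alike; in this class one molecule passes through the saddle point, and both barriers count from the minimum at the reactant end of the path. At absolute zero the vibrations still hold energy, the zero-point energy; its change up to the saddle point corrects the electronic barrier. With zero-point energy the barrier of this step reads 67.3 kcal/mol, in electronic energy 70.0 kcal/mol: they differ by the correction, -2.7 kcal/mol. Over 284 counted steps of the class: a median correction of -2.5 kcal/mol, -3.2 kcal/mol to -1.6 kcal/mol for four in five; this step's correction lies inside that range. With 2.5 kcal/mol taken off, the electronic barrier met the barrier with zero-point energy within 0.9 kcal/mol in at least four of five counted steps; the same serves for a further step of the class. For this step the median correction gives 67.5 kcal/mol, the computed barrier 67.3 kcal/mol: a gap of 0.2 kcal/mol, inside the margin.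

How often such an estimate holds was counted on some computed cases of the class; for further cases it may hold less often.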